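Which bonds have to be made and broken in `FC(F)[C@H]1CC/[C:9](=[O+:3]/[O-:5])[CH2:2]C1>>FC(F)[C@H]1CC[C:9]([O:3][OH:5])=[CH:2]C1`? H2-O5 forms and H2-C2 breaks. As drawn, from left to right, this step is a 1,4-shift of a hydrogen from the syn alkyl group of a carbonyl oxide to its end oxygen. The two sides of the arrow show what else has to change. On the left O3 carries a formal positive charge and O5 a formal negative one, and on the right both oxygens are neutral and O5 bears the former H2. C2-C9 rises to a double bond, and C9-O3 drops to a single bond. The six-membered carbon ring and its difluoromethyl group stay as drawn.

Two things have to be known before any barrier for this step is worth quoting. How high is the saddle point between these structures? And how far does that number differ from level to level? All the geometries come from one source: the saddle point and the minima on both sides were optimised at B3LYP-D3(BJ)/def2-SVP, and each other level named below is a single point on those geometries. The level is B3LYP-D3(BJ)/def2-SVP in the gas phase, the energies are given in electronic energy and a barrier is counted from the minimum at the reactant end of the path, unless something else is named.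

What does a change of level do while the structures stay fixed? Start with the two levels that carry the functional of the reference. With B3LYP-D3(BJ)/def2-SVP as the reference, B3LYP/6-31G(d)//B3LYP-D3(BJ)/def2-SVP gives a barrier, counted from the minimum at the reactant end of the path, that is 2.6 kcal/mol higher, in electronic energy in the gas phase. With B3LYP-D3(BJ)/def2-SVP as the reference, B3LYP-D3(BJ)/def2-TZVP//B3LYP-D3(BJ)/def2-SVP gives a barrier, counted from the minimum at the reactant end of the path, that is 1.7 kcal/mol higher, in electronic energy in the gas phase. Now comes a second functional, on the basis set just used. With B3LYP-D3(BJ)/def2-SVP as the reference, PBE0-D3(BJ)/def2-TZVP//B3LYP-D3(BJ)/def2-SVP moves the barrier, counted from the minimum at the reactant end of the path, by no more than 0.6 kcal/mol, in electronic energy in the gas phase: the two values count as about the same. The last level brings a third functional and a further basis set. With B3LYP-D3(BJ)/def2-SVP as the reference, ωB97X-D/6-311+G(d,p)//B3LYP-D3(BJ)/def2-SVP gives a barrier, counted from the minimum at the reactant end of the path, that is 2.3 kcal/mol higher, in electronic energy in the gas phase.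

Shifts say nothing yet about the height itself, and a careful reader asks for it. Moving H2 from C2 to O5 takes a barrier of 14.7 kcal/mol above the minimum at the reactant end of the path, in electronic energy at B3LYP-D3(BJ)/def2-SVP in the gas phase. Next in line stands a barrier of 17.3 kcal/mol above the minimum at the reactant end of the path, in electronic energy at B3LYP/6-31G(d)//B3LYP-D3(BJ)/def2-SVP in the gas phase. Then comes a barrier of 16.4 kcal/mol above the minimum at the reactant end of the path, in electronic energy at B3LYP-D3(BJ)/def2-TZVP//B3LYP-D3(BJ)/def2-SVP in the gas phase. After that the calculation has a barrier of 14.1 kcal/mol above the minimum at the reactant end of the path, in electronic energy at PBE0-D3(BJ)/def2-TZVP//B3LYP-D3(BJ)/def2-SVP in the gas phase. The last of the five is a barrier of 17.0 kcal/mol above the minimum at the reactant end of the path, in electronic energy at ωB97X-D/6-311+G(d,p)//B3LYP-D3(BJ)/def2-SVP in the gas phase.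

One question remains: what separates the two ends of the path in energy? The reference level yields a reaction energy that comes to -19.1 kcal/mol between the minima at the two ends of the path, in electronic energy at B3LYP-D3(BJ)/def2-SVP in the gas phase. Next in line stands a reaction energy that comes to -15.7 kcal/mol between the minima at the two ends of the path, in electronic energy at B3LYP/6-31G(d)//B3LYP-D3(BJ)/def2-SVP in the gas phase. Then comes a reaction energy that comes to -18.1 kcal/mol between the minima at the two ends of the path, in electronic energy at B3LYP-D3(BJ)/def2-TZVP//B3LYP-D3(BJ)/def2-SVP in the gas phase. After that the calculation has a reaction energy that comes to -18.6 kcal/mol between the minima at the two ends of the path, in electronic energy at PBE0-D3(BJ)/def2-TZVP//B3LYP-D3(BJ)/def2-SVP in the gas phase. The last of the five is a reaction energy that comes to -18.8 kcal/mol between the minima at the two ends of the path, in electronic energy at ωB97X-D/6-311+G(d,p)//B3LYP-D3(BJ)/def2-SVP in the gas phase.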